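Student: How do I work out what happens when these two molecules make a ring?

Tutor: Where between the two molecules and the ring does the highest point of the path lie, and how much energy does it take to reach it? Start with the drawing, because it tells you what to look for: `C[C:8]#[N+:3][S-:6].CCN(C)[C:9]#[N:2]>>CCN(C)[c:9]1[s:6][n:3][c:8](C)[n:2]1`. As drawn, from left to right, this step is a 1,3-dipolar cycloaddition of a nitrile sulfide to a nitrile. Partner A is `C[C:8]#[N+:3][S-:6]`, which bears N3, S6 and C8, and partner B is `CCN(C)[C:9]#[N:2]`, which bears N2 and C9.

Now read the atoms. In partner A, C8 carries a methyl group and a triple bond to N3, which has a positive formal charge. N3 is joined to S6, which has a negative formal charge. In partner B, C9 has a triple bond to N2 and is joined to a nitrogen bearing an ethyl and a methyl group. Two bonds form, C8-N2 and S6-C9. The product is a five-membered ring.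

How long are the new bonds at the top of the path? The optimised structure has C8-N2 at 2.08 Å and S6-C9 at 2.79 Å at the transition state. At the other end stand C8-N2 measuring 1.37 Å at the product end of the path and S6-C9 measuring 1.77 Å.

Next, the bonding itself. Bond orders are Wiberg bond orders in the IAO basis and charges are IAO charges, at B3LYP-D3(BJ)/def2-SVP. The calculation finds a bond order of 0.27 for C8-N2 at the transition state and a bond order of 0.20 for S6-C9. What about the triple bonds as drawn, C8-N3 and N2-C9? Those two come out with a bond order of 2.26 for C8-N3 and a bond order of 2.45 for N2-C9. And how far has each new bond travelled? C8-N2 has covered 22% of the way to its product bond order, and S6-C9 has covered 18% of the way to its product bond order. C8-N2 and S6-C9 are about equally far along at the transition state. The two forming bonds have made 20% of their change in bond order on average at the transition state, and the saddle point is early. Along the path the bonds change in one stage.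

Which partner gives electrons at that point? In the calculation, partner A has given up 0.03 e of charge at the transition state, and partner B has taken up 0.03 e of charge at the transition state. Which pair of frontier orbitals lies closer? The gap from the HOMO of partner B to the LUMO of partner A at B3LYP-D3(BJ)/def2-SVP, 6.4 eV, is smaller than the gap from the HOMO of partner A to the LUMO of partner B at B3LYP-D3(BJ)/def2-SVP, 6.7 eV.

Now we can turn to energies. What follows is electronic energy at PBE0-D3(BJ)/def2-SVP on geometries from B3LYP-D3(BJ)/def2-SVP in the gas phase wherever nothing else is named, with each barrier counted from the separated molecules. What does it cost to bend each partner into shape? The electronic distortion energy of partner A at B3LYP-D3(BJ)/def2-SVP in the gas phase, 13.5 kcal/mol, is larger than that of partner B, 6.6 kcal/mol. Set beside those costs comes an electronic interaction energy of -18.3 kcal/mol between the two distorted partners at the transition state at B3LYP-D3(BJ)/def2-SVP in the gas phase.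

So how high is the climb? It comes out as a 1.2 kcal/mol barrier in electronic energy above the separated molecules at PBE0-D3(BJ)/def2-SVP//B3LYP-D3(BJ)/def2-SVP in the gas phase. The computed path also has a 13.6 kcal/mol barrier in electronic energy above the complex of the two partners at PBE0-D3(BJ)/def2-SVP//B3LYP-D3(BJ)/def2-SVP in the gas phase. One caution: in a basis of this size each partner borrows the other's basis functions once the two are close, which lowers the complex and the transition state by a few kcal/mol against the separated molecules (basis-set superposition).

Where does the step end? It ends with a reaction energy in electronic energy between the separate, relaxed molecules of the two sides at PBE0-D3(BJ)/def2-SVP//B3LYP-D3(BJ)/def2-SVP in the gas phase that comes to -71.2 kcal/mol. With the geometries unchanged, a better level, ωB97M-V/def2-TZVP, gives this step a barrier of 15.8 kcal/mol above the complex of the two partners and a reaction energy of -64.9 kcal/mol.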